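Look at what sits on the reacting atoms as drawn: `[CH:5]#[N+:2][S-:4].C[CH:6]=[O:3]>>C[C@@H:6]1[S:4][N:2]=[CH:5][O:3]1`. The step drawn here, read from left to right, is a 1,3-dipolar cycloaddition of a nitrile sulfide to a carbonyl group.

Take the left-hand molecule, `[CH:5]#[N+:2][S-:4]`. What does it carry? C5 bears one hydrogen, and S4 is a terminal atom with no substituent at all. The three heavy atoms are bonded in the order C5, N2, S4. N2 has a formal positive charge and S4 a formal negative one. C5-N2 is drawn as a triple bond, and the nitrogen-sulfur bond as a single bond.

Now the right-hand molecule, `C[CH:6]=[O:3]`, which is acetaldehyde. C6 is its carbonyl carbon and bears a methyl group and one hydrogen. O3 is doubly bonded to C6 and carries nothing else. That methyl group is the one carbon substituent in either molecule, and neither molecule has a ring.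

Which bonds change, then? Two bonds form, both between the molecules. C5-O3 forms from the hydrogen-bearing carbon of the left-hand molecule to the carbonyl oxygen. S4-C6 forms from the terminal sulfur to the carbonyl carbon. No bond breaks. O3-C6 drops to a single bond. C5-N2, a triple bond as drawn, is a double bond on the right-hand side.

And what is new in the product, `C[C@H:6]1[O:3][CH:5]=[N:2][S:4]1`? It has a five-membered ring, with three ring atoms from the left-hand molecule and two from the right-hand one. It carries no formal charges as drawn. C5 now bears O3 beside its hydrogen, and C6 now bears S4 and is a stereocentre, with its methyl group, its hydrogen and O3 as the other three substituents.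

In this class two molecules meet at the saddle point; level, geometries and harmonic frequencies: B3LYP-D3(BJ)/def2-SVP; ideal gases, 298.15 K, 1 atm each; barriers count from the separated molecules. A Gibbs free energy of activation adds to the electronic barrier the changes in zero-point energy, thermal enthalpy and, times minus the temperature, entropy. The barrier goes from 3.8 kcal/mol in electronic energy to 16.5 kcal/mol in free energy: by +12.7 kcal/mol. By itself the entropy term is +11.8 kcal/mol: two molecules that moved freely are one unit at the saddle point, and that motion is now vibration. Four in five of 42 counted reactions of the class show a correction from +12.3 kcal/mol to +15.1 kcal/mol, median +13.8 kcal/mol; here it lies inside that range. Among these reactions a correction of +13.8 kcal/mol brought the electronic barrier to the one in free energy, within a margin of 1.5 kcal/mol, in at least four cases in five. This reaction's own sum, 17.6 kcal/mol, misses the computed 16.5 kcal/mol by 1.1 kcal/mol: inside the margin.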